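How high is the barrier that this one step has to climb? A sceptic wants the drawing on the table before any number, and here it is, with the reacting atoms labelled: `O(C)c1cc(cc2cc(sc21)-c1c2c(N)ncnc2n(c1)[C@H]1CN(C(=O)[CH:1]=[CH2:8])CC1)C.[N+:3](#[C:6]c1ccc(F)cc1)[O-:5]>>Nc1ncnc2n(cc(-c3sc4c(c3)cc(cc4OC)C)c21)[C@H]1CN(CC1)C(=O)[C@@H:1]1[CH2:8][C:6](=[N:3][O:5]1)c1ccc(cc1)F`. The reaction is a cycloaddition of a nitrile oxide to a terminal alkene.

What does the drawing settle? In the substrate, the terminal alkene is C1 and C8. C8 is a methylene end and bears only hydrogen. C1 bears one hydrogen and the carbonyl group of an amide, whose nitrogen belongs to a saturated five-membered ring. The fused ring systems of the substrate hang on that saturated ring and touch neither C1 nor C8. In the fluorophenyl nitrile oxide, C6 carries the fluorophenyl ring and is triple-bonded to N3. N3 bears a formal positive charge and O5 a formal negative one.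

Which bonds have to change? C8-C6 forms, and C1-O5 forms. C8-C1 becomes single. C6-N3 is drawn triple in the reactant and double in the product. N3-O5 is drawn single on both sides, and the drawing shows no bond that breaks. The product holds a new five-membered ring, and the fluorophenyl ring and the amide carbonyl each stand on it. A neural network potential named OrbMol v2 produced both geometries and energies. The potential imitates ωB97M-V/def2-TZVPD. Energies and geometries both include a correction from a small network taught on related steps at the potential's target DFT level.

The drawing cannot say what the saddle point looks like, so what has to be known next? Do the two new contacts stand at equal length there, or is one of them the shorter? The optimised structure has 2.12 Å for C8-C6 and 2.31 Å for C1-O5 in the transition state. For scale, the same contacts appear as C8-C6 at 1.50 Å at the path's product end and C1-O5 at 1.44 Å at the end of the path.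

Lengths say nothing directly about electrons, and a second measure is needed. For what comes next, GFN2-xTB gave the Wiberg bond orders and the charges. What bonding do the new contacts carry at the saddle point? The computation gives C8-C6 with a bond order of 0.29 at the transition state and C1-O5 with a bond order of 0.18. And what of the two multiple bonds of the reactants? Here the structure holds C8-C1 with a bond order of 1.65 at the saddle and C6-N3 with a bond order of 2.07. Beside them stands N3-O5 with a bond order of 1.38.

Only now can the opening question be taken up, and its terms have to be stated. For the energies, gas-phase electronic energy is meant, counted from the two partners' complex. On those terms the step has a barrier of 19.4 kcal/mol. One thing remains to be known: what is the energy balance of the whole step? The calculation returns a reaction energy of -39.5 kcal/mol between the path's two minima. The start is one located arrangement of the partners, in one conformer, which need not be the lowest.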